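Notes to self, structures first. In `[N-:4]=[N+:1]=[O:9].CC(C)(C)[CH:8]=[C:6](C)C>>CC(C)(C)[C@H:8]1[O:9][N:1]=[N:4][C:6]1(C)C` the alkene carbon C8 carries a tert-butyl group and one hydrogen, while C6 carries two methyl groups. The other molecule, `[N-:4]=[N+:1]=[O:9]`, is a three-atom chain with N4 at one end, N1 in the middle and O9 at the other end. O9-C8 forms and N4-C6 forms. C8-C6 drops to a single bond, and O9-N1 drops to a single bond. The product `CC(C)(C)[C@H:8]1[O:9][N:1]=[N:4][C:6]1(C)C` is a five-membered ring made of C8, O9, N1, N4 and C6, with the tert-butyl group still on C8 and both methyl groups still on C6.

The step drawn here, read from left to right, is a 1,3-dipolar cycloaddition of nitrous oxide to an alkene.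

What should the climb cost, going by the drawing alone? The forecaster reasoned that the three-atom partner would be an exceptionally reluctant dipole. It expected a large frontier orbital gap to an ordinary alkene. The forecaster thought that the electron-rich alkene would help the interaction with the electron-poor end of the partner. The forecaster judged that moving the tert-butyl group and the methyl groups as the carbons pyramidalize would add cost at the transition state. For the overall energy, the forecaster reasoned that trading the alkene pi bond and a weak pi bond of the partner for two new bonds would pay. It also argued that the ring and the weak nitrogen-oxygen linkage would give back part of that gain.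

Convention first: unless something else is named, an energy here is an electronic energy at ωB97M-V/def2-TZVP on geometries from B3LYP-D3(BJ)/def2-SVP in the gas phase and a barrier is counted from the separated molecules. For this saddle point the calculation arrives at a barrier of 28.4 kcal/mol above the separated molecules, in electronic energy at ωB97M-V/def2-TZVP//B3LYP-D3(BJ)/def2-SVP in the gas phase. On the climb, the blind forecast of 30.0 kcal/mol for the barrier in electronic energy above the separated molecules at ωB97M-V/def2-TZVP//B3LYP-D3(BJ)/def2-SVP in the gas phase lies 1.6 kcal/mol over the calculated value and counts as a hit.

That figure is bare electronic energy, and the other kinds of energy come one at a time. Next comes a barrier of 29.5 kcal/mol above the separated molecules, in electronic energy with zero-point energy at ωB97M-V/def2-TZVP//B3LYP-D3(BJ)/def2-SVP in the gas phase. At B3LYP-D3(BJ)/def2-SVP in the gas phase, electronic energy with zero-point energy in place of electronic energy raises the barrier, counted from the separated molecules, by 1.1 kcal/mol.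

The enthalpy of activation is the enthalpy of the saddle point minus that of the separated reactants, with the vibrational, rotational and translational terms counted in. Here the step shows a barrier of 28.6 kcal/mol above the separated molecules, in enthalpy at ωB97M-V/def2-TZVP//B3LYP-D3(BJ)/def2-SVP in the gas phase. At B3LYP-D3(BJ)/def2-SVP in the gas phase, enthalpy in place of electronic energy moves the barrier, counted from the separated molecules, by 0.2 kcal/mol: the two values count as about the same.

Free energy enters with a barrier of 41.1 kcal/mol above the separated molecules, in free energy (harmonic, 1 atm) at ωB97M-V/def2-TZVP//B3LYP-D3(BJ)/def2-SVP in the gas phase. At B3LYP-D3(BJ)/def2-SVP in the gas phase, free energy (harmonic, 1 atm) in place of electronic energy raises the barrier, counted from the separated molecules, by 12.7 kcal/mol. Treating the low modes after Grimme gives a barrier of 41.2 kcal/mol above the separated molecules, in free energy (low modes after Grimme, 1 atm) at ωB97M-V/def2-TZVP//B3LYP-D3(BJ)/def2-SVP in the gas phase. The other standard state gives a barrier of 39.2 kcal/mol above the separated molecules, in free energy (harmonic, 1 M) at ωB97M-V/def2-TZVP//B3LYP-D3(BJ)/def2-SVP in the gas phase, and with the Grimme treatment it gives a barrier of 39.3 kcal/mol above the separated molecules, in free energy (low modes after Grimme, 1 M) at ωB97M-V/def2-TZVP//B3LYP-D3(BJ)/def2-SVP in the gas phase.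

Now the same geometries with other methods. Side by side, the barrier in electronic energy above the separated molecules in the gas phase, always with the saddle point and the minima on both sides as optimised at B3LYP-D3(BJ)/def2-SVP, comes to 22.5 kcal/mol at B3LYP-D3(BJ)/def2-SVP, 27.7 kcal/mol at B3LYP/6-31G(d), 26.3 kcal/mol at B3LYP-D3(BJ)/def2-TZVP, 31.7 kcal/mol at ωB97X-D/def2-TZVP and 28.4 kcal/mol at ωB97M-V/def2-TZVP. Taking them in turn, with B3LYP-D3(BJ)/def2-SVP as the reference, B3LYP/6-31G(d)//B3LYP-D3(BJ)/def2-SVP gives a barrier, counted from the separated molecules, that is 5.2 kcal/mol higher, in electronic energy in the gas phase. Next, with B3LYP-D3(BJ)/def2-SVP as the reference, B3LYP-D3(BJ)/def2-TZVP//B3LYP-D3(BJ)/def2-SVP gives a barrier, counted from the separated molecules, that is 3.8 kcal/mol higher, in electronic energy in the gas phase. Last, with B3LYP-D3(BJ)/def2-SVP as the reference, ωB97X-D/def2-TZVP//B3LYP-D3(BJ)/def2-SVP gives a barrier, counted from the separated molecules, that is 9.2 kcal/mol higher, in electronic energy in the gas phase.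

Then where the step leads. The path shows a reaction energy that comes to -4.8 kcal/mol between the minima at the two ends of the path, in electronic energy at B3LYP-D3(BJ)/def2-SVP in the gas phase. The step has a reaction energy that comes to -11.6 kcal/mol between the minima at the two ends of the path, in electronic energy at ωB97M-V/def2-TZVP//B3LYP-D3(BJ)/def2-SVP in the gas phase. The two sides show a reaction energy that comes to -15.2 kcal/mol between the separate, relaxed molecules of the two sides, in electronic energy at ωB97M-V/def2-TZVP//B3LYP-D3(BJ)/def2-SVP in the gas phase. The blind forecast of -14.0 kcal/mol for the reaction energy in electronic energy between the separate, relaxed molecules of the two sides at ωB97M-V/def2-TZVP//B3LYP-D3(BJ)/def2-SVP in the gas phase lies 1.2 kcal/mol over the calculated value and counts as a hit.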